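The bonds at stake in `C[C:2](C)=[N+:7](C1CC1)[B-:9](F)(F)[CH2:3][CH:8]=[CH2:6]>>C[C:2](C)([CH2:6][CH:8]=[CH2:3])[N:7](C1CC1)[B:9](F)F` are C6-C2, which has to form, and C3-B9, which has to break. As drawn, from left to right, this step is a transfer of the allyl group from boron to the imine carbon within the adduct of an allylborane with an imine, over a ring of six, giving an aminoborane. C2 carries two methyl groups and is doubly bonded to N7. N7 also carries the cyclopropyl group and B9, and it bears the formal positive charge. B9 carries two fluorine atoms and the allyl chain, and it bears the formal negative charge. The chain runs from C3 through C8 to the terminal C6, and C6 is the atom that has to reach C2. Three further drawn changes belong to the step: C8-C3 rises to a double bond, while C6-C8 and N7-C2 each drop to a single bond. The product carries no formal charges.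

Progress along the path is read from bond orders and charges: the bond orders are of Wiberg's kind, in the IAO basis and the charges are IAO charges, at B3LYP-D3(BJ)/def2-SVP. How long are the two reacting bonds at the saddle point, how far has each come, and does either stand further along? The reacting atoms form a ring of six there, in a boat shape. The optimised saddle point has C6-C2 at 2.13 Å and C3-B9 at 1.93 Å at the transition state. Set beside these, the same two bonds span a C3-B9 distance of 1.62 Å at the reactant end of the path and a C6-C2 distance of 1.56 Å at the product end of the path. In bond orders, the saddle point has C6-C2 with a bond order of 0.43 at the transition state and C3-B9 with a bond order of 0.50. The remaining bonds stand at C8-C3 with a bond order of 1.38, C6-C8 with a bond order of 1.45 and N7-C2 with a bond order of 1.29. The two forming and breaking bonds have made 45% of their change in bond order on average. C6-C2 and C3-B9 are about equally far along at the transition state, with a synchronicity of 1.00 at the transition state. The saddle point is central, and along the path the bonds change in one stage.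

What happens to the charges on C2 and B9, the two atoms that exchange the allyl chain? The calculation places 0.26 e on C2 at the reactant end of the path, beside 0.20 e on C2 at the transition state. The boron atom has 0.56 e on B9 at the reactant end of the path, beside 0.61 e on B9 at the transition state.

How high is the climb to this saddle point? Unless the sentence names something else, read every energy as electronic energy at PBE0-D3(BJ)/def2-TZVP on geometries from B3LYP-D3(BJ)/def2-SVP in the gas phase and every barrier as measured from the reactant at its lowest located minimum. The barrier in electronic energy above the reactant at its lowest located minimum in the gas phase, always with the saddle point and the minima on both sides as optimised at B3LYP-D3(BJ)/def2-SVP, comes to 16.9 kcal/mol at B3LYP-D3(BJ)/def2-SVP, 16.4 kcal/mol at B3LYP-D3(BJ)/6-31G(d), 19.9 kcal/mol at M06-2X/6-311+G(d,p), 20.1 kcal/mol at M06-2X/def2-TZVP and 17.1 kcal/mol at PBE0-D3(BJ)/def2-TZVP. What do continuum models add? The barrier, counted from the reactant at its lowest located minimum, rises by 2.2 kcal/mol on the way from the gas phase into the SMD (solvation model based on density) continuum model of toluene, at B3LYP-D3(BJ)/def2-SVP, in electronic energy. The barrier, counted from the reactant at its lowest located minimum, rises by 4.3 kcal/mol on the way from the gas phase into the SMD (solvation model based on density) continuum model of acetonitrile, at B3LYP-D3(BJ)/def2-SVP, in electronic energy. Where does the step end? The path closes with a reaction energy that comes to -16.0 kcal/mol in electronic energy between the reactant and the product, each at its lowest located minimum at PBE0-D3(BJ)/def2-TZVP//B3LYP-D3(BJ)/def2-SVP in the gas phase.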